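What has to be known before any number is asked for? Only what the drawing gives. At the reactant end stands the open chain `[H]/N=[C:3](\[CH:6]=[CH:7]\N)[N:2](C)C`. C3 carries an imine nitrogen, the dimethylamino nitrogen N2, and the carbon C6. C6 is drawn with a double bond to C7, and C7 bears an amino group. N2 and C7 are not bonded to each other here.

At the product end stands `[H]/N=[C:3]1\[CH-:6][C@@H:7](N)[N+:2]1(C)C`. N2 is now joined to C7, so a ring of four atoms has closed: N2, C3, C6 and C7. N2 has four carbon neighbours and a formal positive charge, and C6 is drawn with a formal negative charge. N2-C7 forms. C6-C7 drops to a single bond. The whole step is `[H]/N=[C:3](\[CH:6]=[CH:7]\N)[N:2](C)C>>[H]/N=[C:3]1\[CH-:6][C@@H:7](N)[N+:2]1(C)C`, and the reacting atoms at the transition state form that same ring of four.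

Several things stay open. How wide is the gap between N2 and C7 where the bond changes set in, and what has the energy come to there? Where on the path does the transition state lie? Do the bonds change in one go or in separate phases? How high is the barrier?

None of this can be weighed until the conventions are fixed. For the energies, the level is B3LYP-D3(BJ)/def2-SVP in the gas phase and the energies are given in electronic energy, unless something else is named; a barrier is counted from the minimum at the reactant end of the path. For the bonding, the bond orders are of Wiberg's kind, in the IAO basis.

Now the start of the stretch, with an eye on the distance between the amine nitrogen and the carbon that bears the amino group. The calculation gives that at 1% of the stretch of the path in which the bonds change the electronic energy at B3LYP-D3(BJ)/def2-SVP in the gas phase is 24.1 kcal/mol above the minimum at the reactant end of the path, with N2-C7 at 2.45 Å (bond order 0.05).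

The next thing to look at is the same contact near the middle of the stretch, again with its length, its bond order and the energy beside it. There the calculation gives that at 51% of that stretch the energy is 38.8 kcal/mol, with N2-C7 at 2.13 Å (bond order 0.26).

Is the new bond at its midpoint by then? According to the calculation, N2-C7 is half changed at 63% of the stretch of the path in which the bonds change.

And the saddle point itself? The calculation finds that the transition state lies at 75% of that stretch, and judged by how far the bond changes have come, the transition state is late.

On the question of phases, along the path the bonds change in one stage.

What remains is the height of the climb. The path's own level gives a 41.6 kcal/mol barrier in electronic energy above the minimum at the reactant end of the path at B3LYP-D3(BJ)/def2-SVP in the gas phase. A single-point energy on the same geometries gives a 41.1 kcal/mol barrier in electronic energy above the minimum at the reactant end of the path at ωB97M-V/def2-TZVP//B3LYP-D3(BJ)/def2-SVP in the gas phase.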